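The forecaster could see the two drawn structures, the list of bonds that change and the method to be used. It could see no energy, no length and no bond order from the calculation. The starting material is `[H]/N=C(\C#N)[C@@H]1[C-](C)[N@@H+]1C`, and the product is `[H]/N=C(C#N)/C=C(\C)NC`. With labels on the reacting atoms the step reads `[H]/N=C(\C#N)[C@@H:9]1[C-:8](C)[N@@H+:7]1C>>[H]/N=C(C#N)/[CH:9]=[C:8](\C)[NH:7]C`. As drawn, N7, C8 and C9 make up a three-membered ring. N7 carries a formal positive charge, a hydrogen and a methyl group. C8 carries a formal negative charge and a methyl group. C9 bears one hydrogen and the imine carbon, which in turn holds the cyano group. In the product the ring is open, both formal charges are gone, N7 is still attached to C8, and a double bond is drawn where the ring had a single one.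

The forecaster reasoned that opening the small ring and cancelling the two formal charges should give the step a strong push toward the product. It expected the lone pair on the anionic carbon to swing over and become the new double bond, while the nitrogen would keep the electrons of the bond that goes. The forecaster thought that the cyano group and the imine would spread out any negative charge passing through the neighbouring carbon, but was mistaken about the cyano group: a charge on C9 can delocalise onto the imine nitrogen, not into the cross-conjugated nitrile. The barrier should then be low, in the forecaster's view, and would amount to the cost of lining up that lone pair with the departing bond. The forecaster argued that a step with such a push should reach its transition state early. It expected the ring bond to need only a limited stretch beyond its starting length at that point.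

Now to the optimised structures. The ring bond that opens starts with N7-C9 at 1.49 Å at the reactant end of the path. The saddle point, which has a single imaginary frequency of 593i cm-1, shows N7-C9 at 1.77 Å at the transition state. On that distance, the forecast of 1.90 Å for N7-C9 came out 0.13 Å too long, which counts as a hit.

How far has the electronic change come at this geometry? A word on definitions is needed here: the charges are IAO charges and the bond orders are of Wiberg's kind, in the IAO basis, at B3LYP-D3(BJ)/def2-SVP. The calculation finds an N7-C9 bond order of 0.59 at the transition state, and N7-C9 has made 38% of its change in bond order. The two ring bonds that stay show a C8-C9 bond order of 1.17 and an N7-C8 bond order of 1.07. For the charges, the nitrogen goes from N7 with a charge of -0.08 e at the reactant end of the path to N7 with a charge of -0.12 e at the transition state. The carbon at the other end of the opening bond goes from C9 with a charge of -0.04 e at the reactant end of the path to C9 with a charge of -0.06 e at the transition state. As for the course of the path, the path runs in one stage. Regarding where the saddle point lies along it, the blind forecast that the transition state would be early holds: this is an early transition state.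

That leaves the energies, and the convention comes before them: unless something else is named, an energy here is an electronic energy at ωB97M-V/def2-TZVP on geometries from B3LYP-D3(BJ)/def2-SVP in the gas phase, and a barrier is counted from the minimum at the reactant end of the path. From closed ring to open chain the computed change is a -70.0 kcal/mol reaction energy in electronic energy between the minima at the two ends of the path at ωB97M-V/def2-TZVP//B3LYP-D3(BJ)/def2-SVP in the gas phase. Getting over the saddle point costs a 15.4 kcal/mol barrier in electronic energy above the minimum at the reactant end of the path at ωB97M-V/def2-TZVP//B3LYP-D3(BJ)/def2-SVP in the gas phase. The blind forecast of 7.0 kcal/mol for the barrier in electronic energy above the minimum at the reactant end of the path at ωB97M-V/def2-TZVP//B3LYP-D3(BJ)/def2-SVP in the gas phase came out 8.4 kcal/mol too low.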